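`CCC(=O)[N-:7][N+:5](C)=[CH2:1].C[Se][CH:6]=[CH2:4]>>CCC(=O)[N:7]1[N:5](C)[CH2:1][C@H:6]([Se]C)[CH2:4]1`

`CCC(=O)[N-:7][N+:5](C)=[CH2:1].C[CH:6]=[CH2:4]>>CCC(=O)[N:7]1[N:5](C)[CH2:1][C@@H:6](C)[CH2:4]1`

Read from left to right, both reactions drawn here are of one class: each is a 1,3-dipolar cycloaddition of an azomethine imine to an alkene.

One group is all that separates the two drawings: the methylseleno member carries a methylseleno group on C6, and the methyl member carries a methyl group there. The alkene in the methyl member is plain propene, and the alkene in the methylseleno member is its selenium-bearing counterpart. In each alkene, C6 is the substituted end and C4 is the bare methylene end.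

The other partner is the same molecule in both reactions, an azomethine imine. Its C1 is a methylene carbon doubly bonded to the positively charged N5, which bears a methyl group. N5 is joined to the negatively charged N7, which bears a propanoyl group.

Two bonds form in each reaction: C1-C6 and N7-C4. In the same step, C1-N5 drops to a single bond and C6-C4 drops to a single bond. The changed group stands directly on C6, one end of the new C1-C6 bond.

Each product is a saturated five-membered ring with two nitrogen atoms side by side. The ring runs through N7, N5, C1, C6 and C4. The propanoyl group stays on N7, the methyl group stays on N5, and C6 keeps its methylseleno or methyl group.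

The zero of both barriers is the separated molecules; all barriers here are electronic energies in the gas phase; each structure is the one optimised at B3LYP-D3(BJ)/def2-SVP, whatever the level of its energy; no lower barrier is named where the two lie within 1.0 kcal/mol.

The methylseleno member's barrier stands at 15.3 kcal/mol and the methyl member's at 17.8 kcal/mol at B3LYP/def2-SVP, a gap of 2.5 kcal/mol with the methylseleno member as the lower.

At B3LYP-D3(BJ)/def2-SVP, the methylseleno member has a barrier of 5.8 kcal/mol and the methyl member one of 9.0 kcal/mol; the gap is 3.2 kcal/mol, and the lower barrier is the methylseleno member's.

Going from B3LYP/def2-SVP to B3LYP-D3(BJ)/def2-SVP, the barrier of the methylseleno member moves by -9.5 kcal/mol, that of the methyl member by -8.8 kcal/mol; taken as the methyl member's barrier less the methylseleno member's, the gap is +2.5 kcal/mol at B3LYP/def2-SVP and +3.2 kcal/mol at B3LYP-D3(BJ)/def2-SVP, a move of 0.7 kcal/mol.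

Taking the counted pairs of the class together, 105 pairs of 134 reactions, the median size of a barrier's move is 9.3 kcal/mol, that of a gap's move 0.8 kcal/mol; 1.3 kcal/mol or less is the move of eight gaps in ten; where the gap is called at B3LYP/def2-SVP, in 74 pairs, the order holds at B3LYP-D3(BJ)/def2-SVP in 65, turns in none and is too close to call in 9; this pair is one of those counted.

As for a further pair of this class, the estimate of the gap at B3LYP-D3(BJ)/def2-SVP is the gap at B3LYP/def2-SVP, to within 1.3 kcal/mol in eight cases of ten; against a gap's 0.8 kcal/mol, a barrier's own median move is 9.3 kcal/mol: twice as much or more; none of these numbers says how accurate either level is.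

For this pair the gap's move is 0.7 kcal/mol: within the 1.3 kcal/mol that covers eight cases of ten; the pair's order holds: the methylseleno member has the lower barrier at B3LYP/def2-SVP and at B3LYP-D3(BJ)/def2-SVP.

How often such an estimate holds was counted on some computed cases of the class; for further cases it may hold less often.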